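`CO[C:2]1=[CH:1][CH:8]=[CH:7]C1.FC[CH:9]=[O:6]`

What happens to the barrier of this cycloaddition when the group on C2 is changed, and what else changes with it?

Let us start from the drawing and leave the energies aside for a moment. Here is the methoxy member as a reaction: `CO[C:2]1=[CH:1][CH:8]=[CH:7]C1.FC[CH:9]=[O:6]>>CO[C@:2]12C[C@H:7]([CH:8]=[CH:1]1)[C@H:9](CF)[O:6]2`. The left-hand partner is the diene `CO[C:2]1=[CH:1][CH:8]=[CH:7]C1`, a five-membered ring. Its four diene carbons run C2, C1, C8, C7, and a methylene carbon joins C7 back to C2. C2 carries the methoxy group directly. C7, at the opposite end of the diene, carries a hydrogen and no group. The other partner is the aldehyde `[O:6]=[CH:9]CF`. Its carbon C9 carries the fluoromethyl group and a hydrogen, and O6 is its oxygen.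

Now follow the bonds on paper. Two bonds form, C7-C9 and C2-O6, and the reacting atoms form a ring of six atoms at the transition state. In the same step C1-C2 drops to a single bond, C7-C8 drops to a single bond, and C8-C1 rises to a double bond. At the aldehyde, C9-O6 drops to a single bond. In the product, C2 holds its group and O6 at once.

The aldehyde stays the same across the series, and the change sits on C2 alone. The other three dienes are `CC[C:2]1=[CH:1][CH:8]=[CH:7]C1` for the ethyl member, `Cl[C:2]1=[CH:1][CH:8]=[CH:7]C1` for the chloro member and `C[C:2]1=[CH:1][CH:8]=[CH:7]C1` for the methyl member. Sort them by the atom bound to C2. The ethyl and methyl groups are attached through carbon, the methoxy group through oxygen, and the chloro member has chlorine itself on that carbon. In every member, then, the varied group stands on a reacting atom, the very one that receives O6.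

What would one guess from these structures alone? A forecaster who saw no numbers tried exactly that. The forecaster reasoned that the fluorine would make the aldehyde the acceptor partner. It expected that the barrier would depend mainly on the electron richness of the diene. The forecaster expected that methoxy would be the strongest donor through its lone pair and would give the lowest barrier. The forecaster judged that methyl and ethyl would be weak donors lying close together. It expected that ethyl would sit above methyl because of the size it would add at C2. The forecaster expected that chlorine would pull density away from the diene and would give the highest barrier.

Now we can turn to the energies, and one convention covers them: unless the sentence names something else, read every energy as electronic energy at ωB97M-V/def2-TZVP on geometries from B3LYP-D3(BJ)/def2-SVP in the gas phase and every barrier as measured from the separated molecules. The blind forecast that the barriers would rise in the order the methoxy member, the methyl member, the ethyl member and the chloro member holds as far as the calculation tells them apart: in rising order of the barrier in electronic energy above the separated molecules at ωB97M-V/def2-TZVP//B3LYP-D3(BJ)/def2-SVP in the gas phase: the methoxy member, 10.0 kcal/mol; the methyl member, 13.2 kcal/mol, and the ethyl member, 13.4 kcal/mol, about the same; the chloro member, 16.2 kcal/mol. In the calculation the four members cover a range of 6.2 kcal/mol between the lowest and the highest value of the barrier in electronic energy above the separated molecules at ωB97M-V/def2-TZVP//B3LYP-D3(BJ)/def2-SVP in the gas phase in the series.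

You also asked what else changes, so let us take one quantity at a time. Start with the overall step, from the separate molecules to the product: in rising order of the reaction energy in electronic energy between the separate, relaxed molecules of the two sides at ωB97M-V/def2-TZVP//B3LYP-D3(BJ)/def2-SVP in the gas phase: the methoxy member, -17.2 kcal/mol, and the ethyl member, -17.1 kcal/mol, and the methyl member, -17.0 kcal/mol, about the same; the chloro member, -15.6 kcal/mol.

Next, go to the transition states themselves and look at the geometry. For the bond that reaches the carbon carrying the group, in rising order of the length of C2-O6 at the transition state: the chloro member, 2.14 Å, and the ethyl member, 2.14 Å, and the methyl member, 2.14 Å, about the same; the methoxy member, 2.23 Å. Now move to the other new bond, at C7. The optimised structures place C7-C9 at 1.91 Å at the transition state of the methoxy member and C7-C9 at 1.95 Å at the transition state of the ethyl member. The remaining two place C7-C9 at 1.92 Å at the transition state of the chloro member and C7-C9 at 1.94 Å at the transition state of the methyl member.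

Distances are one measure of progress, and the second measure is the bond order: by bond order is meant the Wiberg bond order in the IAO basis, at B3LYP-D3(BJ)/def2-SVP. At the oxygen end, in rising order of the share of its change in bond order that C2-O6 has made at the transition state: the methoxy member, 24%; the chloro member, 31%, and the ethyl member, 32%, and the methyl member, 32%, about the same. At the carbon end, C7-C9 has made 55% of its change in bond order at the transition state of the methoxy member, and C7-C9 has made 53% of its change in bond order at the transition state of the ethyl member. For the remaining pair, C7-C9 has made 54% of its change in bond order at the transition state of the methyl member, and C7-C9 has made 55% of its change in bond order at the transition state of the chloro member.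

Now compare the two new bonds inside a single structure. At the transition state of the methoxy member, C2-O6 is less advanced than C7-C9, and at the transition state of the chloro member, C7-C9 is further along than C2-O6. The last thing to ask of each member is where its saddle point stands on the path. The transition state of the methoxy member is early, and the transition state of the chloro member is central. For the two members attached through carbon, the transition state of the methyl member is central, and the transition state of the ethyl member is central.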